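The bonds to be made and broken stand in the labelled reaction `CO[B:5](OC)[CH2:8]/[CH:7]=[CH:9]/Cl.FC(F)[CH:6]=[O:1]>>CO[B:5](OC)[O:1][C@@H:6](C(F)F)[C@@H:9](Cl)[CH:7]=[CH2:8]`. As drawn, from left to right, this step is an allylboration of an aldehyde. On the product side, C9-C6 is a new carbon-carbon bond and B5-O1 a new boron-oxygen bond, and C8-B5 is gone. Two molecules stand on the left. One is `CO[B:5]([CH2:8]/[CH:7]=[CH:9]/Cl)OC`, a dimethyl boronic ester. In it, B5 carries two methoxy groups and the methylene carbon C8, C8 is joined to C7, and C7 is double-bonded to C9, which bears a chlorine atom and one hydrogen. This double bond is drawn trans, with C8 and the chlorine on opposite sides of it. The other molecule is `[O:1]=[CH:6]C(F)F`, difluoroacetaldehyde, in which C6 bears O1 by a double bond, one hydrogen and a difluoromethyl group. One molecule stands on the right: `[CH2:8]=[CH:7][C@H:9](Cl)[C@@H:6]([O:1][B:5](OC)OC)C(F)F`, a borate ester. B5 passes from C8 to O1 and carries three oxygen atoms on this side. O1-C6 drops to a single bond. C9-C7 drops to a single bond, and C7-C8 rises to a double bond, which gives a terminal vinyl group on C9. C6 bears O1, the difluoromethyl group, one hydrogen and C9, while C9 bears the chlorine, one hydrogen, C6 and the vinyl group. Both carbons are drawn as stereocentres with a defined configuration. Only the level of the energy changes: the geometries are those of B3LYP-D3(BJ)/def2-SVP; the energies are electronic, in the gas phase; by reaction energy is meant the difference between the separate, relaxed molecules of the two sides. This step's reaction energy is -48.1 kcal/mol at B3LYP/def2-SVP and -53.5 kcal/mol at B3LYP-D3(BJ)/def2-SVP, a shift of -5.4 kcal/mol. Within the class, over 98 counted steps, shifts run from -7.0 kcal/mol to -4.7 kcal/mol in eight cases of ten, with a median of -5.9 kcal/mol; among those counted, this step lies inside that span. Given a further step of the class, take 5.9 kcal/mol off its reaction energy at B3LYP/def2-SVP to estimate the one at B3LYP-D3(BJ)/def2-SVP, allowing 1.2 kcal/mol, that span's farthest reach from its median; such a margin covers the move from one level to the other and says nothing of the error left at the second. On this step: -48.1 kcal/mol less 5.9 kcal/mol gives -54.0 kcal/mol; the calculation at B3LYP-D3(BJ)/def2-SVP has -53.5 kcal/mol, 0.5 kcal/mol away, inside the margin.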